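Which bonds have to be made and which broken in `CO[C:8](=[CH2:9])/[CH:6]=[CH:2]/COC/[CH:4]=[CH:1]/C(F)(F)F>>CO[C:8]1=[CH:6][C@H:2]2COC[C@@H:4]2[C@@H:1](C(F)(F)F)[CH2:9]1`? The step drawn here, read from left to right, is an intramolecular Diels-Alder reaction. The new sigma bonds are C9-C1 and C2-C4. No pair of atoms comes apart; C9-C8, C6-C2 and C1-C4 each drops to a single bond, and C8-C6 rises to a double bond. The reactant `[CH2:9]=[C:8](/[CH:6]=[CH:2]/COC/[CH:4]=[CH:1]/C(F)(F)F)OC` is an open chain holding three carbon-carbon double bonds. Its diene runs C9, C8, C6, C2: C9 is a terminal methylene carbon, C8 carries a methoxy group, and C6 and C2 each carry one hydrogen. From C2, a methylene group, an ether oxygen and a second methylene group lead to C4. C4 and C1 share the third double bond; each of them carries one hydrogen, and C1 also carries the trifluoromethyl group. C9-C1 joins the methylene end of the diene to the carbon bearing the trifluoromethyl group, and C2-C4 joins the two carbons that hold the ether link. The product `CO[C:8]1=[CH:6][C@H:2]2COC[C@@H:4]2[C@@H:1](C(F)(F)F)[CH2:9]1` is bicyclic. Its carbocycle has six ring atoms, C8, C6, C2, C4, C1 and C9 in that sequence, and fused to it at C2-C4 is a five-membered ring that holds the ether oxygen and the two methylene groups. C2, C4 and C1 are the three stereocentres of the drawing, each bearing one hydrogen. Reaction energies are differences between the reactant and the product, each at its lowest located minimum; the energies are electronic, in the gas phase; both levels are run on one set of geometries, from B3LYP-D3(BJ)/def2-SVP. This step's reaction energy reads -35.3 kcal/mol at M06-2X/def2-TZVP and -38.6 kcal/mol at ωB97M-V/def2-TZVP, a shift of -3.3 kcal/mol. Over 360 counted steps of this class, the same change of level shifts the reaction energy by -3.2 kcal/mol in the median, by -4.0 kcal/mol to -2.5 kcal/mol in eight of ten; among those counted, this step lies inside that span. With a further step of this class in hand, take 3.2 kcal/mol off its reaction energy at M06-2X/def2-TZVP to estimate the one at ωB97M-V/def2-TZVP; the margin is 0.8 kcal/mol, as far as that span reaches from the median; that margin is on the change of level alone. For this step the rule yields -35.3 kcal/mol less 3.2 kcal/mol, that is -38.5 kcal/mol; at ωB97M-V/def2-TZVP the calculation gives -38.6 kcal/mol, 0.1 kcal/mol away, inside the margin.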